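`c1cc(C[C:6](Cc2ccoc2)=[O+:4][O-:8])co1`

Two methylene groups and a two-oxygen chain sit on the reacting carbon C6 in `c1cc(C[C:6](Cc2ccoc2)=[O+:4][O-:8])co1>>c1cc(C[C:6]2(Cc3ccoc3)[O:8][O:4]2)co1`. As drawn, from left to right, this step is a closure of a carbonyl oxide to a dioxirane.

Note for later, reactant first: `c1cc(C[C:6](Cc2ccoc2)=[O+:4][O-:8])co1`. C6 has three neighbours, the two methylene carbons and O4, and carries no hydrogen. The link from C6 to O4 is drawn double. O4 bears a formal plus charge and is singly bonded to O8, the terminal atom, which bears a formal minus charge. The molecule is neutral overall, with its two charges on neighbouring oxygens. Each methylene group leads to a furan ring, five-membered, with four carbons and one oxygen. The attachment point on each furan is the ring carbon one atom removed from the ring oxygen. Both arms are drawn identical, which gives C6 the same substituent twice.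

Now the change. C6-O8 forms, and it is the only new bond in the drawing. C6-O4 drops to a single bond.

The product is `c1cc(C[C:6]2(Cc3ccoc3)[O:8][O:4]2)co1`, and what is new in it is a three-membered ring of one carbon and two oxygen atoms. C6 now bears four single bonds, two to the methylene carbons and one to each oxygen. O4 and O8 each bear two single bonds and no formal charge.

In this class one molecule passes through the saddle point; its barriers here are measured from the reactant at its lowest located minimum, at B3LYP-D3(BJ)/def2-SVP, gas phase, on that level's own geometries and harmonic frequencies. The zero-point energy is the vibrational energy left at absolute zero; the saddle point's share less the starting point's is added to the electronic barrier. The electronic barrier of this step, 25.2 kcal/mol, becomes 23.9 kcal/mol with zero-point energy: the correction amounts to -1.3 kcal/mol. The corrections of 32 counted steps of the class have a median of -0.9 kcal/mol; four fifths lie from -1.4 kcal/mol to -0.7 kcal/mol; the step told here lies inside that range. The electronic barrier of a further step, lowered by 0.9 kcal/mol, estimates the barrier with zero-point energy; the margin, 0.5 kcal/mol, was enough for at least four in five counted steps. 25.2 kcal/mol less 0.9 kcal/mol leaves 24.3 kcal/mol; computed: 23.9 kcal/mol; the gap, 0.4 kcal/mol, lies inside the margin.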